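How high is the barrier when these two ketenes join, and from where is it counted?

Start with what is drawn: `C=[C:6]=[O:8].CC(C)(C)[CH:2]=[C:3]=O>>C=[C:6]1[O:8][C:3](=O)[C@@H:2]1C(C)(C)C`. The tert-butyl group sits on C2, the terminal carbon of the substituted ketene, right next to its central carbon C3. The other ketene has a bare methylene end on C6, and O8 is bonded to C6. The new bonds are C2-C6 and C3-O8, while C2-C3 and C6-O8 each drop to a single bond. The product holds a four-membered ring with the methylene group outside it.

The step drawn here, read from left to right, is a [2+2] cycloaddition of two ketenes to a 4-alkylidene beta-lactone (the diketene type).

Before any calculation, what might one reason from these structures? The forecaster reasoned that the tert-butyl group on C2 would raise the barrier above that of the unsubstituted parent by its sheer size. The forecaster reasoned that the step would release energy because two cumulene pi bonds would be traded for two new bonds. The forecaster thought that the four-membered ring should eat much of that gain, and that the tert-butyl group should trim it further.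

Now for numbers, and first one convention: unless something else is named, an energy here is an electronic energy at ωB97M-V/def2-TZVP on geometries from B3LYP-D3(BJ)/def2-SVP in the gas phase, and a barrier is counted from the separated molecules. For this saddle point the calculation gives a barrier of 20.7 kcal/mol in electronic energy above the separated molecules at ωB97M-V/def2-TZVP//B3LYP-D3(BJ)/def2-SVP in the gas phase. On the height of the climb: the blind forecast of 30.0 kcal/mol for the barrier in electronic energy above the separated molecules at ωB97M-V/def2-TZVP//B3LYP-D3(BJ)/def2-SVP in the gas phase was 9.3 kcal/mol too high.

Move the start of the count, and the same saddle point carries a barrier of 23.8 kcal/mol in electronic energy above the complex of the two partners at ωB97M-V/def2-TZVP//B3LYP-D3(BJ)/def2-SVP in the gas phase. Counted from the complex of the two partners the barrier in electronic energy at B3LYP-D3(BJ)/def2-SVP in the gas phase is 4.8 kcal/mol higher than counted from the separated molecules. Keep basis-set superposition in mind: with a double-zeta basis, partners that sit close use each other's basis functions, so the complex and the saddle point both come out a few kcal/mol too low relative to the separated molecules.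

Next, keep the structures fixed and change only the way the energy is evaluated. With the saddle point and the minima on both sides kept as optimised at B3LYP-D3(BJ)/def2-SVP, the barrier in electronic energy above the separated molecules in the gas phase comes to 19.5 kcal/mol at B3LYP-D3(BJ)/def2-SVP, 19.8 kcal/mol at M06-2X/6-31G(d), 17.6 kcal/mol at PBE0-D3(BJ)/def2-TZVP and 20.7 kcal/mol at ωB97M-V/def2-TZVP. For the first comparison, going from B3LYP-D3(BJ)/def2-SVP to M06-2X/6-31G(d)//B3LYP-D3(BJ)/def2-SVP, in electronic energy in the gas phase, moves the barrier, counted from the separated molecules, by 0.3 kcal/mol, which counts as about the same. For the second, going from B3LYP-D3(BJ)/def2-SVP to PBE0-D3(BJ)/def2-TZVP//B3LYP-D3(BJ)/def2-SVP, in electronic energy in the gas phase, lowers the barrier, counted from the separated molecules, by 1.9 kcal/mol.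

Where does the step lead? The path shows a reaction energy in electronic energy between the minima at the two ends of the path at ωB97M-V/def2-TZVP//B3LYP-D3(BJ)/def2-SVP in the gas phase that comes to -27.1 kcal/mol. The same path has a reaction energy in electronic energy between the minima at the two ends of the path at B3LYP-D3(BJ)/def2-SVP in the gas phase that comes to -25.6 kcal/mol. The two sides show a reaction energy in electronic energy between the separate, relaxed molecules of the two sides at ωB97M-V/def2-TZVP//B3LYP-D3(BJ)/def2-SVP in the gas phase that comes to -30.2 kcal/mol. The blind forecast of -19.0 kcal/mol for the reaction energy in electronic energy between the separate, relaxed molecules of the two sides at ωB97M-V/def2-TZVP//B3LYP-D3(BJ)/def2-SVP in the gas phase was 11.2 kcal/mol too high.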